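`[C@@H:6]1(CC(=O)[C@H]2O[C@@H]1CO2)[N:2]([CH2:4]c1nnn(c1)Cc1ccccc1)[C:1](=[O:3])[CH3:5]`

Next to the bond C1-N2 sit the oxygen O3 and the methyl C5 on the carbon side, and the methylene C4 and the ring carbon C6 on the nitrogen side. C4 leads to a triazole ring that carries a benzyl group, and C6 belongs to a bridged bicyclic ketone with ether oxygens in its bridges. The whole molecule is this: `[C@@H:6]1(CC(=O)[C@H]2O[C@@H]1CO2)[N:2]([CH2:4]c1nnn(c1)Cc1ccccc1)[C:1](=[O:3])[CH3:5]`. The moving part is C1-N2, with the acetyl group on one side and the substituted nitrogen on the other. What happens here is a turn around the carbon-nitrogen bond in a tertiary amide. The task is to estimate the barrier to this turn and the shape of the amide at its top. Energies and geometries were obtained with OrbMol v2 (a neural network potential).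

The forecaster had the kind of step, the drawing and a short note on the start, and no number. It reasoned that turning C1-N2 breaks the donation of the nitrogen lone pair into the carbonyl, which placed the saddle near a right-angle twist with N2 pyramidalised, and that losing the partial double bond would stretch the axis there. It took an ordinary tertiary acetamide as its yardstick for that cost, with nothing around the molecule to stabilise the polar ground state. It then reckoned that the branched C6 crowds the flat amide and lifts the start a little, that relief at the twisted geometry would trim the barrier, and that the methyl C5 sliding past a nitrogen substituent would give part of that gain back. For the start it placed C6 beside the small oxygen O3, with its hydrogen tucked toward that oxygen, and the slimmer C4 facing C5, and it judged this the better arrangement. The end form pressed the bicyclic carbon against C5, which it took as added strain, though the triazole arm near O3 might win back a weak attraction through its polarised methylene hydrogens. The ether oxygens and the triazole dipole, it felt, could shift the balance only a little, and it settled on an end form above the start.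

OrbMol v2 aims to copy ωB97M-V/def2-TZVPD. The calculation follows the turn from minimum to minimum over the saddle point. Barriers count from the starting minimum, as gas-phase electronic energy. The result is a barrier of 14.3 kcal/mol. The path was traced from one initial conformer. The guess of 17.0 kcal/mol for the barrier turned out 2.7 kcal/mol too high. The same path has a return barrier of 15.3 kcal/mol. The end lies 1.0 kcal/mol below the start, and on end minus start the forecaster gave 1.0 kcal/mol, which is 2.0 kcal/mol too high.

The geometry comes next. C6 and C4 trade places: C6 is on the side of O3 in the form it leaves, C4 in the form it reaches. The dihedral angle O3-C1-N2-C4 is about 170° in the form it leaves, 66° in the transition structure and about -5° in the form it reaches, and the torsion O3-C1-N2-C6 goes from about 0° in the form it leaves to -68° in the transition state and to about -155° in the form it reaches. At the saddle point C6 and C4 straddle the carbonyl plane and lean toward O3. At the transition state C1-N2 is 1.44 Å; it is 1.36 Å in the form it leaves and 1.38 Å in the form it reaches; for the axis at the saddle point the guess came to 1.45 Å, 0.01 Å too long. The angle sum at N2 moves from 359° through about 340° at the saddle to 353°. At the saddle point C1-O3 stands at 1.21 Å; it is 1.22 Å in the form it leaves and 1.22 Å in the form it reaches, and in the form it leaves C1-C5 is 1.51 Å, at the transition state 1.50 Å, in the form it reaches 1.51 Å. Just one of the two ways over the top was calculated.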